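Which bonds have to be made and broken in `C[C:5](C)=[C:7]=O.COC[C:6]#[CH:3]>>COC[C:6]1=[CH:3][C:7](=O)[C:5]1(C)C`? As drawn, from left to right, this step is a [2+2] cycloaddition of a ketene with an alkyne to a cyclobutenone. Two bonds form, C5-C6 and C7-C3. Nothing has to be broken outright: C5-C7 drops to a single bond, and C3-C6 drops to a double bond.

What are the two molecules? The one on the left is dimethylketene. Its C7 has two double bonds, one to the oxygen and one to C5, and C5 bears two methyl groups and no hydrogen. The other molecule is a terminal alkyne with a methoxymethyl group. Where does that group sit? On C6, the inner carbon of the triple bond, while C3 is the end of the chain and carries one hydrogen.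

Which atom meets which? The labels give you the pairing. C6, the carbon with the methoxymethyl group, bonds to C5, the carbon with the two methyl groups. C3, the carbon with the hydrogen, bonds to C7, the carbon with the oxygen.

What is new in the product? You now have a four-membered carbon ring, running C5, C6, C3, C7. The ring double bond lies between C6 and C3, and C7 is a ring ketone carbon. C5 now bears four carbons: its two methyl groups, C6 and C7. The ether oxygen of the side chain has no part in any bond that changes.

Gas phase, electronic energies, barriers from the separated molecules; the geometries come from B3LYP-D3(BJ)/def2-SVP. This step's barrier is 17.8 kcal/mol at B3LYP-D3(BJ)/def2-SVP and 25.5 kcal/mol at ωB97M-V/def2-TZVP: it moves by +7.7 kcal/mol. For that change the class's median is +6.7 kcal/mol over 51 steps computed alike; eight of ten lie between +5.7 kcal/mol and +7.8 kcal/mol; this step lies inside that span. The barrier at B3LYP-D3(BJ)/def2-SVP with the class's median added came within 1.1 kcal/mol of the barrier at ωB97M-V/def2-TZVP in eight of ten or more of these steps: allow for as much on a next step of the class. This step's own sum, 24.5 kcal/mol, misses its barrier at ωB97M-V/def2-TZVP by 1.0 kcal/mol: within the allowance; with nothing added the two barriers lie 7.7 kcal/mol apart; this step is itself among the 51 steps counted.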